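`COC(OC)[n:3]1[n:8][c:9](-c2ccccc2)[o:1][c:2]1=O`

Two bonds have to be broken here, C9-O1 and N3-C2, and you can find both in the reaction as drawn: `COC(OC)[n:3]1[n:8][c:9](-c2ccccc2)[o:1][c:2]1=O>>COC(OC)[N-:3][N+:8]#[C:9]c1ccccc1.O=[C:2]=[O:1]`. As drawn, from left to right, this step is a loss of carbon dioxide from a 1,3,4-oxadiazol-2(3H)-one to a nitrile imine.

What are you looking at on the left? A single molecule built on a five-membered ring. Walk round it: N3, N8, C9, O1, C2, and back to N3. N3 and N8 are the two ring nitrogens, joined to each other. C9 is double-bonded to N8, and besides the ring oxygen O1 it carries a phenyl group. C2 lies between O1 and N3 and carries a carbonyl oxygen outside the ring. And what sits on N3? A dimethoxymethyl group: one carbon bearing a hydrogen and two methoxy groups.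

Now cut the two bonds. Which atoms leave? O1, C2 and the carbonyl oxygen depart as one unit. C2-O1 rises to a double bond, and C2 now bears two double-bonded oxygens: that unit is carbon dioxide. What remains on the other side? The ring is gone, and an open chain of C9, N8 and N3 is left. C9-N8 rises to a triple bond, with the phenyl group on C9. N8 bears a formal positive charge, and N3 bears a formal negative charge next to its dimethoxymethyl group. How many molecules stand on the right? Two, from the one on the left.

Both barriers are electronic energies in the gas phase, counted from the reactant at its lowest located minimum, on geometries from B3LYP-D3(BJ)/def2-SVP. The barrier of this step: 52.1 kcal/mol at B3LYP-D3(BJ)/def2-SVP; 48.6 kcal/mol at B3LYP-D3(BJ)/def2-TZVP; the move, -3.5 kcal/mol. Among the 54 steps of its class computed alike the median move is -2.6 kcal/mol; between -3.3 kcal/mol and -2.5 kcal/mol lie eight of ten: this step lies under the lower end of that span. The barrier at B3LYP-D3(BJ)/def2-SVP with the class's median added came within 0.7 kcal/mol of the barrier at B3LYP-D3(BJ)/def2-TZVP in eight of ten or more of these steps: allow for as much on a next step of the class. For this step the sum is 49.5 kcal/mol and the barrier at B3LYP-D3(BJ)/def2-TZVP 48.6 kcal/mol: 0.9 kcal/mol apart, outside the allowance; without the median added the miss is 3.5 kcal/mol; this step is one of the 54 steps counted. With the geometries unchanged, a better level, ωB97M-V/def2-TZVP, gives this step a barrier of 57.1 kcal/mol.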